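As drawn, `FC(F)(F)[C:9]([CH2:8][O:5][CH:4]=[CH2:2])=[CH2:6]>>FC(F)(F)[C:9](=[CH2:8])[CH2:6][CH2:2][CH:4]=[O:5]` carries one substituent, the trifluoromethyl group, and it stands on C9, the inner carbon of the allyl part. C9 is doubly bonded to the methylene end C6 and singly bonded to the methylene C8, and C8 is bonded to the ether oxygen O5. On the other side of O5 stands a vinyl group: C4 bears one hydrogen and is doubly bonded to the methylene end C2. Read from end to end, the reactant is a chain of six atoms, C2, C4, O5, C8, C9 and C6, with a double bond at each end and the oxygen inside. The two ends, C2 and C6, share no bond in the reactant, and neither bears a substituent. The trifluoromethyl group therefore stands next to C6, one end of the bond to be made, and next to C8, one end of the bond to be cut.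

The product side shows an aldehyde at C4, with O5 doubly bonded to C4 and no longer attached to C8. C8 has become a methylene end, doubly bonded to C9, and the trifluoromethyl group stays on C9. C6 and C2 are now the two methylene links between C9 and C4. Both sides hold the same atoms, so this is the rearrangement of one molecule, a Claisen rearrangement. At the saddle point the six reacting atoms form a ring, and that ring is a boat.

No structure was relaxed in a solvent: each number there rests on single points at the gas-phase geometries and is set against the gas phase; energies are electronic, at B3LYP-D3(BJ)/def2-SVP, the barrier counted from the minimum at the reactant end of the path; 0.5 kcal/mol or less counts as about the same. The calculation gives the step a barrier of 29.7 kcal/mol in the gas phase. For acetonitrile, the conductor-like model lowers the barrier by 0.7 kcal/mol; SMD lowers it by 1.1 kcal/mol. For toluene, the conductor-like model lowers the barrier by 0.4 kcal/mol; SMD lowers it by 1.0 kcal/mol: the first counts as about the same as in the gas phase. In the conductor-like model the barrier comes out about the same in acetonitrile and in toluene: 0.3 kcal/mol apart. By charge is meant the IAO charge. The labelled atoms are the vinyl carbons C2 and C4, the ether oxygen O5, the methylene carbon C8, the carbon C9 that bears the trifluoromethyl group, and the methylene end C6; at them C2-C6 forms, O5-C8 breaks, C4-O5 rises to a double bond, C8-C9 rises to a double bond, C2-C4 drops to a single bond and C9-C6 drops to a single bond. Signs aside, the labelled atoms bear 0.20 e more charge at the transition state than at the reactant end of the path. Of every 100 steps computed alike whose labelled atoms bear over 0.10 e more charge, signs aside, at the transition state, acetonitrile in the conductor-like model lowers the barrier in 64, leaves it about the same in 20 and raises it in 16: this step is one of the 64 with the lower barrier; in SMD acetonitrile lowers this step's barrier.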